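Two groups persist unchanged on both sides of this step: the imidazole ring with its chlorine and methyl group, and the fused benzisothiazole. The molecule is `[N:6]([c:1]1ccc2sncc2c1)([C:5](=[O:7])[CH3:4])[CH2:3][c:2]1ncc(Cl)n1C`. The moving part is C5-N6, which joins the acetyl carbon to a nitrogen that also carries the methylene C3 and the ring atom C1. No bond forms or breaks: this is a turn around the bond from carbon to nitrogen in an N-aryl amide. The imidazole ring hangs from C3 through C2, while the fused ring system meets N6 directly at C1. Both energies and geometries were produced by the neural network potential OrbMol v2.

A blind forecast, given a note on the starting form, the drawing and the kind of step, and no number, traced the barrier to the breaking of overlap between the nitrogen lone pair and the carbonyl. The forecaster reasoned that the aromatic ring on N6 competed weakly for that lone pair and also crowded the planar amide, leaving a weaker partial double bond than in a dialkyl amide. It added that a polar saddle point received no outside stabilization in the gas phase, and that the bulky nitrogen substituents strained the planar minimum more than the twisted saddle, which pointed to a moderate barrier. It took the start to be the preferred form, with the fused ring opposite O7 and facing the small methyl C4, and with the methylene beside the oxygen, an arrangement that spared the carbonyl lone pairs any repulsion from the ring's electron cloud. In the end form it placed the ring beside O7 and pushed the methylene and its imidazole against C4, a penalty that a weak contact between a ring hydrogen and O7 might partly offset. At the saddle point it had the nitrogen pyramidalize and the resonance vanish, stretching C5-N6 toward a single bond.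

The energies come first, then the geometry. Barriers start from the first minimum, in gas-phase electronic energy. The path crosses a 15.4 kcal/mol barrier. The path was followed from one starting conformer. The guess for the barrier, 15.0 kcal/mol, was 0.4 kcal/mol too low. The end lies 2.7 kcal/mol above the start, which leaves a barrier of 12.7 kcal/mol for the way back. The guess for end minus start, 2.0 kcal/mol, proved 0.7 kcal/mol too low.

C3 and C1 trade places: C3 is on the side of O7 at the outset, C1 at the finish. Two dihedral angles follow the turn, one for each group on N6. At the outset the dihedral angle O7-C5-N6-C3 is about 5°, at the top 104°, at the finish about 165°, and the torsion angle O7-C5-N6-C1 reads -115° at the top, against about 180° at the outset and about 10° at the finish. At the top both groups on N6 lean away from O7, one on each face of the carbonyl plane. C5-N6 is 1.37 Å at the outset, 1.46 Å at the top and 1.38 Å at the finish. On the axis at the transition state the forecaster offered 1.44 Å, which is 0.02 Å too short. Attention then passes to the nitrogen, whose three bonds run to C5, C3 and C1. At the outset the sum of the three bond angles at N6 is 360°, at the top about 345°, at the finish 356°. The acetyl group carries two further bonds worth tracking, both at C5. C5-C4 passes from 1.51 Å at the outset to 1.50 Å at the top and to 1.51 Å at the finish, and C5-O7 passes from 1.22 Å at the outset to 1.20 Å at the top and to 1.21 Å at the finish. The motion reaches beyond the axis as well. The group joined through N6-C3 turns as well, and C3-C2 turns as well on the way. All these numbers rest on one model of the energy surface. OrbMol v2 was fitted to ωB97M-V/def2-TZVPD. One further boundary applies to the search itself. Only one of the two paths over the top was calculated.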